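Bonds to make and break, read off `COC/[CH:5]=[S+:9]/[O-:6].C[C:3]#[C:2]c1ccoc1>>COC[C@H:5]1[S:9][O:6][C:2](c2ccoc2)=[C:3]1C`: two bonds form, C5-C3 and O6-C2, and no bond breaks. As drawn, from left to right, this step is a 1,3-dipolar cycloaddition of a sulfine (a thiocarbonyl oxide) to an alkyne. C5-S9 drops to a single bond. C3-C2 is drawn as a triple bond on the left and as a double bond on the right.

Now the molecules, one at a time. The sulfine is `COC/[CH:5]=[S+:9]/[O-:6]`. Its C5 carries one hydrogen and is double-bonded to S9, and S9 also carries O6. As drawn, the formal positive charge sits on S9 and the formal negative charge on O6. Beyond its hydrogen, C5 bears a methoxymethyl group: a methylene, then an ether oxygen, then a terminal methyl.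

The alkyne is `C[C:3]#[C:2]c1ccoc1`, and its two ends differ. C3 bears a methyl group. C2 bears a furan ring, attached through a ring carbon one atom removed from the ring oxygen. Neither alkyne carbon carries hydrogen.

The pairing as drawn: the carbon end of the sulfine, C5, joins the methyl-bearing C3, and its oxygen end, O6, joins the furan-bearing C2.

The product is `COC[C@H:5]1[S:9][O:6][C:2](c2ccoc2)=[C:3]1C`. New in it is a five-membered ring running C5, S9, O6, C2, C3 and back to C5, with sulfur and oxygen as neighbours. The formal charges are gone. C5 is now a stereocentre, drawn with one configuration, and holds its hydrogen and the methoxymethyl group. The ring double bond joins C2, which bears O6 and the furan ring, to C3, which bears the methyl group.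

Geometries from B3LYP-D3(BJ)/def2-SVP; on them electronic energies in the gas phase, barriers from the separated molecules. From B3LYP-D3(BJ)/def2-SVP to B3LYP-D3(BJ)/def2-TZVP this step's barrier goes from 12.0 kcal/mol to 19.7 kcal/mol: by +7.7 kcal/mol. Among the 511 steps of its class computed alike the median move is +8.2 kcal/mol; between +6.9 kcal/mol and +9.8 kcal/mol lie eight of ten: this step lies inside that span. What to allow for on a next step of this class computed alike: 1.6 kcal/mol around the barrier at B3LYP-D3(BJ)/def2-SVP with the class's median added, as in eight of ten or more of these steps. For this step the sum is 20.2 kcal/mol and the barrier at B3LYP-D3(BJ)/def2-TZVP 19.7 kcal/mol: 0.5 kcal/mol apart, within the allowance.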